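I start from the drawn reaction, `[CH2:4]=[N+:5]=[N-:7].C1CC[C:8](C2CC2)=[CH:6]C1>>C1CC[C@@:8]2(C3CC3)[CH2:4][N:5]=[N:7][C@H:6]2C1`, and from the bonds it demands. C4-C8 has to form, and N7-C6 has to form. No bond has to break outright. C4-N5 drops to a single bond. C8-C6 drops to a single bond. As drawn, from left to right, this step is a 1,3-dipolar cycloaddition of a diazo compound to an alkene.

Now I check the structures. The methylene carbon C4 is bonded to N5, and N5 is bonded to the end nitrogen N7. N5 carries the positive formal charge, and N7 carries the negative one. In the other molecule, C8 and C6 are the two alkene carbons, and both belong to a six-membered ring. C8 also carries a cyclopropyl group. C6 carries one hydrogen. So C4 joins the carbon with the cyclopropyl group, and N7 joins the carbon with the hydrogen. At the saddle point the reacting atoms form a ring of five atoms.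

Next I fix where the geometries come from. The saddle point and the minima on both sides were optimised at B3LYP-D3(BJ)/def2-SVP. Every other level I use is a single point on those same geometries. How high is the barrier? How far does the number differ from level to level? And what is the reaction energy at each level? I take these one level at a time.

The level is B3LYP-D3(BJ)/def2-SVP in the gas phase, the energies are given in electronic energy and a barrier is counted from the separated molecules, unless something else is named. I begin with the level of the geometries. The calculation gives a barrier that comes to 17.0 kcal/mol above the separated molecules, in electronic energy at B3LYP-D3(BJ)/def2-SVP in the gas phase. Beside it stands a reaction energy that comes to -30.9 kcal/mol between the separate, relaxed molecules of the two sides, in electronic energy at B3LYP-D3(BJ)/def2-SVP in the gas phase. These two numbers are my reference for each shift below.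

I keep the basis set and ask what B3LYP/def2-SVP gives. On those geometries I get a barrier that comes to 25.8 kcal/mol above the separated molecules, in electronic energy at B3LYP/def2-SVP//B3LYP-D3(BJ)/def2-SVP in the gas phase. For the two ends of the step I get a reaction energy that comes to -22.5 kcal/mol between the separate, relaxed molecules of the two sides, in electronic energy at B3LYP/def2-SVP//B3LYP-D3(BJ)/def2-SVP in the gas phase. Set against B3LYP-D3(BJ)/def2-SVP, B3LYP/def2-SVP//B3LYP-D3(BJ)/def2-SVP raises the barrier, counted from the separated molecules, by 8.8 kcal/mol; both barriers are in electronic energy in the gas phase.

I stay on this basis set and turn to ωB97X-D/def2-SVP. Here I find a barrier that comes to 20.2 kcal/mol above the separated molecules, in electronic energy at ωB97X-D/def2-SVP//B3LYP-D3(BJ)/def2-SVP in the gas phase. The two ends of the step are separated by a reaction energy that comes to -38.6 kcal/mol between the separate, relaxed molecules of the two sides, in electronic energy at ωB97X-D/def2-SVP//B3LYP-D3(BJ)/def2-SVP in the gas phase. Set against B3LYP-D3(BJ)/def2-SVP, ωB97X-D/def2-SVP//B3LYP-D3(BJ)/def2-SVP raises the barrier, counted from the separated molecules, by 3.2 kcal/mol; both barriers are in electronic energy in the gas phase.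

Two levels remain, and they share a different basis set. I take PBE0-D3(BJ)/def2-TZVP now. On those geometries it delivers a barrier that comes to 18.7 kcal/mol above the separated molecules, in electronic energy at PBE0-D3(BJ)/def2-TZVP//B3LYP-D3(BJ)/def2-SVP in the gas phase. Its energies for the two ends come to a reaction energy that comes to -36.0 kcal/mol between the separate, relaxed molecules of the two sides, in electronic energy at PBE0-D3(BJ)/def2-TZVP//B3LYP-D3(BJ)/def2-SVP in the gas phase. Set against B3LYP-D3(BJ)/def2-SVP, PBE0-D3(BJ)/def2-TZVP//B3LYP-D3(BJ)/def2-SVP raises the barrier, counted from the separated molecules, by 1.7 kcal/mol; both barriers are in electronic energy in the gas phase.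

That leaves ωB97M-V/def2-TZVP. On the same geometries I have a barrier that comes to 20.9 kcal/mol above the separated molecules, in electronic energy at ωB97M-V/def2-TZVP//B3LYP-D3(BJ)/def2-SVP in the gas phase. With it goes a reaction energy that comes to -37.0 kcal/mol between the separate, relaxed molecules of the two sides, in electronic energy at ωB97M-V/def2-TZVP//B3LYP-D3(BJ)/def2-SVP in the gas phase. Set against B3LYP-D3(BJ)/def2-SVP, ωB97M-V/def2-TZVP//B3LYP-D3(BJ)/def2-SVP raises the barrier, counted from the separated molecules, by 3.9 kcal/mol; both barriers are in electronic energy in the gas phase.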